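I start from the drawing: `c1ccc(O[C@@H:8]2[CH2:5][C:7](c3ccccc3)=[N:3]2)cc1>>c1ccc(O/[CH:8]=[N:3]\[C:7](c2ccccc2)=[CH2:5])cc1`. C8 carries the phenoxy group and one hydrogen. C7 carries the phenyl ring. C5 is a methylene between them. N3 is bonded to both C7 and C8. Those four atoms make a ring of four, with a double bond between C7 and N3.

Now the right side. The ring is gone. The phenoxy group stays on C8, the phenyl ring stays on C7, and C5 is now a terminal methylene. One bond breaks: C5-C8. C5-C7 rises to a double bond. N3-C8 rises to a double bond. C7-N3 drops to a single bond. The step drawn here, read from left to right, is a four-electron ring opening of a 1-azetine.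

I take the saddle point of this step and the minima on both sides as optimised at B3LYP-D3(BJ)/def2-SVP. Every other level is a single point on those geometries. Three questions are open. How high is the barrier at each level? What reaction energy does each level give? How far does each barrier stand from the value at the geometry's own level?

Unless something else is named, an energy here is an electronic energy at B3LYP-D3(BJ)/def2-SVP in the gas phase, and a barrier is counted from the reactant at its lowest located minimum. I begin with the home value, and the calculation finds a barrier of 38.1 kcal/mol in electronic energy above the reactant at its lowest located minimum at B3LYP-D3(BJ)/def2-SVP in the gas phase. Now I change the basis set on those same geometries, which brings a barrier of 37.2 kcal/mol in electronic energy above the reactant at its lowest located minimum at B3LYP-D3(BJ)/def2-TZVP//B3LYP-D3(BJ)/def2-SVP in the gas phase. I stay with that basis set and change the functional, which brings a barrier of 41.1 kcal/mol in electronic energy above the reactant at its lowest located minimum at PBE0-D3(BJ)/def2-TZVP//B3LYP-D3(BJ)/def2-SVP in the gas phase. On the basis set of the geometry, a third functional brings a barrier of 43.3 kcal/mol in electronic energy above the reactant at its lowest located minimum at ωB97X-D/def2-SVP//B3LYP-D3(BJ)/def2-SVP in the gas phase.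

Now the two ends of the step, in the same sequence of levels. For the open chain against the ring I start with a reaction energy in electronic energy between the separate, relaxed molecules of the two sides at B3LYP-D3(BJ)/def2-SVP in the gas phase that comes to -6.9 kcal/mol. Next I have a reaction energy in electronic energy between the separate, relaxed molecules of the two sides at B3LYP-D3(BJ)/def2-TZVP//B3LYP-D3(BJ)/def2-SVP in the gas phase that comes to -7.6 kcal/mol. Then comes a reaction energy in electronic energy between the separate, relaxed molecules of the two sides at PBE0-D3(BJ)/def2-TZVP//B3LYP-D3(BJ)/def2-SVP in the gas phase that comes to -0.9 kcal/mol. I finish this list with a reaction energy in electronic energy between the separate, relaxed molecules of the two sides at ωB97X-D/def2-SVP//B3LYP-D3(BJ)/def2-SVP in the gas phase that comes to -1.5 kcal/mol.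

Back to the barrier, and to the third question. I take the basis set change again. In electronic energy in the gas phase, the change from B3LYP-D3(BJ)/def2-SVP to B3LYP-D3(BJ)/def2-TZVP//B3LYP-D3(BJ)/def2-SVP moves the barrier, counted from the reactant at its lowest located minimum, by 0.9 kcal/mol, which counts as about the same. I turn to the second functional. In electronic energy in the gas phase, the change from B3LYP-D3(BJ)/def2-SVP to PBE0-D3(BJ)/def2-TZVP//B3LYP-D3(BJ)/def2-SVP raises the barrier, counted from the reactant at its lowest located minimum, by 3.0 kcal/mol. I finish with the third functional. In electronic energy in the gas phase, the change from B3LYP-D3(BJ)/def2-SVP to ωB97X-D/def2-SVP//B3LYP-D3(BJ)/def2-SVP raises the barrier, counted from the reactant at its lowest located minimum, by 5.3 kcal/mol.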